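`CC(=O)[N-:1]/[N+:3](C)=[N:8]/C.c1ccc([C:5]#[CH:7])nc1>>CC(=O)[N:1]1[N:3](C)[N:8](C)[C:5](c2ccccn2)=[CH:7]1`

`C/[N:8]=[N+:3](\C)[N-:1]C(=O)C(F)(F)F.c1ccc([C:5]#[CH:7])nc1>>C[N:8]1[N:3](C)[N:1](C(=O)C(F)(F)F)[CH:7]=[C:5]1c1ccccn1`

One class holds both reactions shown: taken from left to right as drawn, either one is a 1,3-dipolar cycloaddition of an azimine to an alkyne.

Both reactions start from one and the same alkyne. On the left-hand side of the acetyl member and of the trifluoroacetyl member alike stands `[CH:7]#[C:5]c1ccccn1`, a pyridine ring carrying C5, with C7 as the terminal carbon that bears hydrogen. Beside it stands an azimine, a chain of the three nitrogen atoms N1, N3 and N8, with a methyl group on N3 and another on N8. N1 carries the negative formal charge, N3 the positive one, and N3-N8 is drawn as a double bond. The right-hand side of each reaction is one molecule, built around a five-membered ring of N1, N3, N8, C5 and C7. Two bonds are new there: N8-C5 and N1-C7. N8-N3 drops to a single bond, and the triple bond C5-C7 is drawn as a double bond on the right-hand side. The formal charges on N1 and N3 are gone.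

The one group changed is the acyl group on N1: acetyl in the acetyl member, and trifluoroacetyl in the trifluoroacetyl member, where three fluorine atoms replace the three hydrogen atoms of the methyl end. On the left-hand side, this group sits directly on N1, the chain end with the negative charge. On the right-hand side, it sits on N1 as a ring atom bonded to N3 and C7. The fluorine atoms lie further off, on the carbon next to the carbonyl carbon.

Either member's reaction energy is a difference between the separate, relaxed molecules of the two sides: right-hand side less left-hand side; two reaction energies within 1.0 kcal/mol of each other are too close to call; otherwise the more negative one is named as the lower; the four reaction energies are computed at B3LYP-D3(BJ)/def2-SVP for the gas phase; the four numbers rest on the structures optimised at B3LYP-D3(BJ)/def2-SVP, on which the harmonic frequencies are computed at the same level; the conditions behind a free energy are an ideal gas at 1 atm for each molecule, and 298.15 K; a product that is one molecule has less free motion than the two reactants had, and only the free energy counts that loss of entropy.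

Taken in electronic energy, the reaction energy is -70.9 kcal/mol in the acetyl member's case and -68.9 kcal/mol in the trifluoroacetyl member's; the difference comes to 2.0 kcal/mol, and the lower value belongs to the acetyl member.

In free energy the acetyl member shows a reaction energy of -52.7 kcal/mol, the trifluoroacetyl member one of -50.0 kcal/mol; the difference comes to 2.7 kcal/mol, and the lower value belongs to the acetyl member.

On paper, the trifluoroacetyl member's reaction forwards and the acetyl member's backwards add up to an exchange, whose energy is the trifluoroacetyl member's reaction energy less the acetyl member's.

Between electronic energy and free energy the shifts in reaction energy are +18.2 kcal/mol for the acetyl member, +18.9 kcal/mol for the trifluoroacetyl member; that takes the difference from +2.0 kcal/mol to +2.7 kcal/mol: a change of 0.7 kcal/mol.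

For 570 pairs from 377 reactions of the class, this change of the kind of energy shifts a reaction energy by 17.1 kcal/mol and the difference within a pair by 0.7 kcal/mol, median sizes; in eight pairs out of ten the difference changes by at most 1.3 kcal/mol; of 447 pairs with a lower member in electronic energy, that member is still the lower in free energy in 418, the other one in 1, and the call is too close in 28; this pair was itself counted.

If a further pair from the class is to be judged, estimate the difference in free energy by the one in electronic energy; eight times out of ten the two lie within 1.3 kcal/mol; the ranking is kept in 418 of 447 ranked pairs; one reaction energy alone shifts by 17.1 kcal/mol in the median, at least double the 0.7 kcal/mol of a difference; the 1.3 kcal/mol reflects how the differences scatter, not how accurate the harmonic treatment is.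

For this pair the rule is off by 0.7 kcal/mol, a miss within the 1.3 kcal/mol that covers eight pairs in ten; in electronic energy as in free energy, the lower reaction energy belongs to the acetyl member.

How often such an estimate holds was counted on some computed cases of the class; for further cases it may hold less often.

B3LYP-D3(BJ)/def2-SVP puts the electronic reaction energies too low: on the same geometries ωB97M-V/def2-TZVP gives -67.7 kcal/mol for the acetyl member and -65.4 kcal/mol for the trifluoroacetyl member.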